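`Br[C:1]#[N+:5][O-:4].CCS(=O)(=O)[C:8]#[N:7]`

What does this step do, bond by bond, and what can I carry over from it to a further step of its kind?

Start with the two carbons that react. In the molecule on the left, C1 bears a bromine atom; in its partner, C8 bears the sulfonyl sulfur, which carries two oxygens and an ethyl group. The step as drawn is `Br[C:1]#[N+:5][O-:4].CCS(=O)(=O)[C:8]#[N:7]>>CCS(=O)(=O)[c:8]1[o:4][n:5][c:1](Br)[n:7]1`. As drawn, from left to right, this step is a 1,3-dipolar cycloaddition of a nitrile oxide to a nitrile.

In the nitrile oxide, C1 is triple-bonded to N5, N5 carries a formal plus charge, and its neighbour O4 carries a formal minus charge. The nitrile, a sulfonyl cyanide, has a triple bond N7-C8, and N7 has no other neighbour. The product is one neutral molecule with a five-membered ring whose atoms are C1, N5, O4, C8 and N7. Two bonds form: C1-N7 joins the carbon of the nitrile oxide to the nitrogen of the nitrile, and O4-C8 joins the oxygen of the nitrile oxide to the carbon of the nitrile. The two formal charges are gone on the product side, and so are both triple bonds. In a drawing of the ring with localised bonds, C1-N5 and N7-C8 are double bonds.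

The geometries come from B3LYP-D3(BJ)/def2-SVP and stay the same at both levels; the energies are electronic, in the gas phase; by reaction energy is meant the difference between the separate, relaxed molecules of the two sides. For this step the calculation gives a reaction energy of -62.6 kcal/mol at M06-2X/def2-TZVP and of -66.7 kcal/mol at ωB97M-V/def2-TZVP; the shift is -4.1 kcal/mol. For this class (66 counted steps), the median shift is -3.9 kcal/mol and eight of ten fall between -4.5 kcal/mol and -2.7 kcal/mol; this step, one of those counted, lies inside that span. As to a further step of the class, the reaction energy at ωB97M-V/def2-TZVP is estimated as the one at M06-2X/def2-TZVP less 3.9 kcal/mol; the margin is 1.2 kcal/mol (how far the span above reaches from its median); such a margin covers the move from one level to the other and says nothing of the error left at the second. Worked on this step, -62.6 kcal/mol less 3.9 kcal/mol makes -66.5 kcal/mol; the calculation at ωB97M-V/def2-TZVP has -66.7 kcal/mol, a gap of 0.2 kcal/mol, inside the margin.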